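`C/[C:2](C(=O)C(F)(F)F)=[S+:4]\[O-:5].FC(F)C[C:6]#[CH:1]`

Five atoms, C2, S4, O5, C1 and C6, make up the ring in which the bonds change in `C/[C:2](C(=O)C(F)(F)F)=[S+:4]\[O-:5].FC(F)C[C:6]#[CH:1]>>C[C@@:2]1(C(=O)C(F)(F)F)[S:4][O:5][CH:1]=[C:6]1CC(F)F`. On the left, C2 carries a methyl group and a trifluoroacetyl group and is joined by a double bond to S4. S4 bears the formal positive charge, and O5, bound to S4 alone, bears the formal negative charge. The partner is a terminal alkyne: C1 carries a hydrogen, and C6 carries a methylene group that ends in a difluoromethyl group. On the right, the five atoms stand in one ring, in the order C2, S4, O5, C1, C6, and the ring closes back from C6 to C2. C2 now holds four single bonds: to the methyl carbon, the carbonyl carbon, S4 and C6. C1 keeps its hydrogen, and C6 keeps its side chain. Two bonds form, C2-C6 and O5-C1. C2-S4 drops to a single bond. C6-C1, a triple bond on the left, is a double bond on the right. The formal charges on S4 and O5 are gone on the right.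

The step drawn here, read from left to right, is a 1,3-dipolar cycloaddition of a sulfine (a thiocarbonyl oxide) to an alkyne. This sulfine has two forms, and this step starts from the one with the larger group on carbon across from the oxygen; its barrier and reaction energy count from that form alone.

The two forming bonds, C2-C6 and O5-C1, are the ones to follow along the path. Here, by bond order is meant the Wiberg bond order in the IAO basis, by charge the IAO charge. For the energies, what follows is electronic energy at B3LYP-D3(BJ)/def2-SVP in the gas phase, with each barrier counted from the complex of the two partners, wherever nothing else is named. The atoms to look at are C2 and C6, then O5 and C1. 3% of the way along the stretch of the path in which the bonds change, the electronic energy at B3LYP-D3(BJ)/def2-SVP in the gas phase lies 12.7 kcal/mol above the complex of the two partners; C2-C6 measures 2.64 Å (bond order 0.06), O5-C1 measures 2.45 Å (0.07). The path runs in one stage.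

Where does the transition state lie? The transition state is reached at 40% of the stretch of the path in which the bonds change. How high does it stand? The calculation gives a 22.7 kcal/mol barrier in electronic energy above the complex of the two partners at B3LYP-D3(BJ)/def2-SVP in the gas phase. Beside it stands a 30.4 kcal/mol barrier in electronic energy above the complex of the two partners at ωB97M-V/def2-TZVP//B3LYP-D3(BJ)/def2-SVP in the gas phase. How far have the two forming bonds changed there, taken as a pair? The two forming bonds have made 33% of their change in bond order at the transition state, on average: by that measure (under 40% early, over 60% late) it is early; where it lies on the way, in per cent of the stretch, is another measure. In shape the transition state is s-cis: the non-reacting carbonyl group on C2 has its oxygen on the same side of its bond to C2 as the double bond C2-S4.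

Then the bonds to look at are again C2-C6 and O5-C1. 100% of the way along the stretch of the path in which the bonds change, the electronic energy at B3LYP-D3(BJ)/def2-SVP in the gas phase lies 31.7 kcal/mol below the complex of the two partners; C2-C6 measures 1.62 Å (bond order 0.92), O5-C1 measures 1.39 Å (1.04). From the point at 100% of that stretch the energy has 21.5 kcal/mol yet to fall to the minimum at the product end of the path. The whole step has a -53.2 kcal/mol reaction energy in electronic energy between the minima at the two ends of the path at B3LYP-D3(BJ)/def2-SVP in the gas phase. Oxidised sulfur needs a larger basis than def2-SVP. With the geometries unchanged, a better level, ωB97M-V/def2-TZVP, gives this step a reaction energy of -45.7 kcal/mol.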